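`c1ccc([C:4]#[N+:7][N-:9][C:1](c2ccoc2)=[O:5])cc1`

Question: which bonds does this step make and change, and how does it stand within its class?

In the step as drawn, a phenyl ring sits on C4 and a furan ring sits on C1: `c1ccc([C:4]#[N+:7][N-:9][C:1](c2ccoc2)=[O:5])cc1>>c1ccc(-[c:4]2[o:5][c:1](-c3ccoc3)[n:9][n:7]2)cc1`. The step drawn here, read from left to right, is a ring closure of an N-acyl nitrile imine to a 1,3,4-oxadiazole.

The furan ring is bound to C1 through a ring carbon that has no bond to the furan oxygen. On the left, the reactant is an open chain. C4 carries a triple bond to N7, N7 a single bond to N9, N9 a single bond to C1, and C1 a double bond to O5. N7 bears a formal positive charge and N9 a formal negative charge, and the molecule as a whole is neutral. O5 is a terminal atom, bound to C1 alone, and C4 has the phenyl ring and N7 as its two partners.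

On the right, the product carries no formal charges. It holds a five-membered ring of two carbons, two nitrogens and one oxygen, with the phenyl and furan rings as its two substituents. This new ring runs C4, O5, C1, N9, N7 and back to C4. C4-O5 is the new bond, and it joins the two ends of the chain. No link between atoms is gone on the product side. In a Kekulé drawing of the new ring, C4-N7 drops to a double bond, N9-C1 rises to a double bond, and C1-O5 drops to a single bond.

A reaction energy is the difference between the reactant and the product, each at its lowest located minimum; only the level of the energy changes: the geometries are those of B3LYP-D3(BJ)/def2-SVP; electronic energies in the gas phase are used throughout. The reaction energy of this step is -30.7 kcal/mol at B3LYP/def2-SVP, -31.6 kcal/mol at B3LYP-D3(BJ)/def2-SVP; that is a shift of -0.9 kcal/mol. For this class (134 counted steps), the median shift is -0.9 kcal/mol and eight of ten fall between -1.0 kcal/mol and -0.5 kcal/mol; among those counted, this step lies inside that span. For a further step in this class, take 0.9 kcal/mol off its reaction energy at B3LYP/def2-SVP to estimate the one at B3LYP-D3(BJ)/def2-SVP; the margin is 0.4 kcal/mol (how far the span above reaches from its median); it is the shift's spread that the margin measures: how near either level comes to the true value is another matter. Worked on this step, -30.7 kcal/mol less 0.9 kcal/mol makes -31.6 kcal/mol: the value at B3LYP-D3(BJ)/def2-SVP, to the tenth. With the geometries unchanged, a better level, ωB97M-V/def2-TZVP, gives this step a reaction energy of -40.1 kcal/mol.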